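What can be read off the drawings before any energy is asked for? In `C1CC1[C:2]#[N+:4][O-:5]` the carbon C2 carries a cyclopropyl ring and is joined through N4 to the negatively charged O5. In `O=C[C:6](Cl)=[CH2:3]` the alkene carbon C6 bears both a chlorine and a formyl group, while C3 is a plain methylene end. The product `O=C[C@@:6]1(Cl)[O:5][N:4]=[C:2](C2CC2)[CH2:3]1` has a ring of five atoms. To reach it, C2-C3 forms and O5-C6 forms, C2-N4 drops to a double bond, and C3-C6 drops to a single bond.

How high should the climb be? The forecaster reasoned that the formyl group and the chlorine make the alkene a good partner for the dipole. It reasoned that the cyclopropyl group helps the dipole slightly as a donor. The forecaster thought that the s-cis formyl group stays conjugated with the double bond and would cost nothing extra. A barrier below that of an unactivated alkene was expected, and the two substituents on C6 were expected to keep it from falling further. For the reaction energy, the forecaster argued that two pi bonds are exchanged for two sigma bonds and that the charge separation of the dipole would be relieved. It expected a strongly downhill step, tempered by the lost conjugation of the enal.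

A number needs its convention stated: unless something else is named, an energy here is an electronic energy at ωB97M-V/def2-TZVP on geometries from B3LYP-D3(BJ)/def2-SVP in the gas phase, and a barrier is counted from the separated molecules. For this saddle point the calculation finds a 9.1 kcal/mol barrier in electronic energy above the separated molecules at ωB97M-V/def2-TZVP//B3LYP-D3(BJ)/def2-SVP in the gas phase. On the climb, the blind forecast of 11.5 kcal/mol for the barrier in electronic energy above the separated molecules at ωB97M-V/def2-TZVP//B3LYP-D3(BJ)/def2-SVP in the gas phase was 2.4 kcal/mol too high. The two sides of the reaction are separated by a -51.3 kcal/mol reaction energy in electronic energy between the separate, relaxed molecules of the two sides at ωB97M-V/def2-TZVP//B3LYP-D3(BJ)/def2-SVP in the gas phase. The blind forecast of -43.0 kcal/mol for the reaction energy in electronic energy between the separate, relaxed molecules of the two sides at ωB97M-V/def2-TZVP//B3LYP-D3(BJ)/def2-SVP in the gas phase was 8.3 kcal/mol too high.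

Is that one barrier the only honest number for this saddle point? Zero-point energy is the vibrational energy that a molecule keeps even in its lowest vibrational state. With it included, going from electronic energy to electronic energy with zero-point energy at B3LYP-D3(BJ)/def2-SVP in the gas phase moves the barrier, counted from the separated molecules, by 0.9 kcal/mol, which counts as about the same. What does the enthalpy do? Here going from electronic energy to enthalpy at B3LYP-D3(BJ)/def2-SVP in the gas phase moves the barrier, counted from the separated molecules, by 0.5 kcal/mol, which counts as about the same. The free energy is the next kind to ask about: going from electronic energy to free energy (harmonic, 1 atm) at B3LYP-D3(BJ)/def2-SVP in the gas phase raises the barrier, counted from the separated molecules, by 13.3 kcal/mol. The result of that step is a 22.4 kcal/mol barrier in free energy (harmonic, 1 atm) above the separated molecules at ωB97M-V/def2-TZVP//B3LYP-D3(BJ)/def2-SVP in the gas phase. What if the low modes are handled differently? The same saddle point then has a 23.2 kcal/mol barrier in free energy (low modes after Grimme, 1 atm) above the separated molecules at ωB97M-V/def2-TZVP//B3LYP-D3(BJ)/def2-SVP in the gas phase. What remains is the standard state, and with the harmonic treatment the calculation arrives at a 20.5 kcal/mol barrier in free energy (harmonic, 1 M) above the separated molecules at ωB97M-V/def2-TZVP//B3LYP-D3(BJ)/def2-SVP in the gas phase.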